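Question: for the ring closure of `CC#CO` with `C=C=O` to `C=C1OC(O)=C1C`, how does the computed barrier differ from one level of theory to the next when the geometries stay the same?

Answer. Begin with the structures as drawn, `C[C:8]#[C:2]O.C=[C:3]=[O:7]>>C=[C:3]1[O:7][C:2](O)=[C:8]1C`. In `C[C:8]#[C:2]O` the triple bond joins C8 and C2. C8 carries a methyl group and C2 carries a hydroxyl group. In `C=[C:3]=[O:7]` the central carbon C3 is doubly bonded to O7 on one side and to a methylene end on the other. The product is a four-membered ring holding one oxygen atom. To reach it, C8-C3 forms and C2-O7 forms. C3-O7 drops to a single bond, and C2-C8 is drawn as a double bond in the ring. The methylene end stays doubly bonded to C3 outside the ring, and the methyl and hydroxyl groups stay where they were. At the saddle point the reacting atoms C8, C2, O7 and C3 form a ring of four atoms.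

The saddle point and the minima on both sides of it were optimised at B3LYP-D3(BJ)/def2-SVP in the gas phase; every other level is a single point on those geometries. What is open: how high is the barrier, and by how much does each of the other levels shift it? As a convention, energies are given in electronic energy at B3LYP-D3(BJ)/def2-SVP in the gas phase, unless something else is named, and a barrier is counted from the separated molecules.

The shifts come first, starting with the level whose name stands closest to the geometry's own. Set against B3LYP-D3(BJ)/def2-SVP, B3LYP/def2-SVP//B3LYP-D3(BJ)/def2-SVP raises the barrier, counted from the separated molecules, by 4.8 kcal/mol, both in electronic energy in the gas phase. Next in the order of names, set against B3LYP-D3(BJ)/def2-SVP, M06-2X/def2-TZVP//B3LYP-D3(BJ)/def2-SVP raises the barrier, counted from the separated molecules, by 4.7 kcal/mol, both in electronic energy in the gas phase. For the remaining level, set against B3LYP-D3(BJ)/def2-SVP, ωB97M-V/def2-TZVP//B3LYP-D3(BJ)/def2-SVP raises the barrier, counted from the separated molecules, by 2.4 kcal/mol, both in electronic energy in the gas phase.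

Now the barriers themselves, in the same order. The geometry's own level yields a 29.2 kcal/mol barrier in electronic energy above the separated molecules at B3LYP-D3(BJ)/def2-SVP in the gas phase. The first single point comes out as a 34.0 kcal/mol barrier in electronic energy above the separated molecules at B3LYP/def2-SVP//B3LYP-D3(BJ)/def2-SVP in the gas phase. The second one has a 33.8 kcal/mol barrier in electronic energy above the separated molecules at M06-2X/def2-TZVP//B3LYP-D3(BJ)/def2-SVP in the gas phase. The calculation finds, with the remaining single point, a 31.6 kcal/mol barrier in electronic energy above the separated molecules at ωB97M-V/def2-TZVP//B3LYP-D3(BJ)/def2-SVP in the gas phase.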